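Which atoms change partners in this step, and what sits around them? Let us read it straight from the drawing: `C[Si:9](C)(C)[N:4]1C[C@H](C2CC2)[C:1]1=[O:7]>>C[Si:9](C)(C)[O:7][C:1]1=[N:4]C[C@@H]1C1CC1`. The step drawn here, read from left to right, is a 1,3-shift of a silyl group from nitrogen to oxygen. The left-hand molecule is a four-membered cyclic amide, and its ring holds one nitrogen and three carbons. Now take the reacting atoms one at a time. N4 carries the trimethylsilyl group through Si9, and its two ring neighbours are C1 and a methylene carbon. Si9 bears three methyl groups besides N4. C1 is the carbonyl carbon, double-bonded to O7, and its other ring neighbour is a carbon that bears one hydrogen and a cyclopropyl group. O7 has C1 as its only partner in this molecule. The right-hand molecule is also a four-membered ring, a cyclic imidate that carries the trimethylsilyl group on oxygen. In it, O7 bridges Si9 and C1, and the partners of N4 are C1 and the methylene carbon. Si9-O7 forms as the new bond on the product side, and Si9-N4 breaks. N4-C1 rises to a double bond, and C1-O7 drops to a single bond. The energies are electronic, in the gas phase; each reaction energy is taken between the reactant and the product, each at its lowest located minimum; one set of geometries, optimised at B3LYP-D3(BJ)/def2-SVP, serves both levels. At M06-2X/def2-TZVP this step's reaction energy is 7.4 kcal/mol; at ωB97M-V/def2-TZVP it is 8.5 kcal/mol: the reaction energy shifts by +1.1 kcal/mol. Within the class, over 198 counted steps, the median shift is +0.9 kcal/mol, with eight of ten between +0.5 kcal/mol and +1.4 kcal/mol; this step, one of those counted, lies inside that span. Given a further step of the class, its reaction energy at M06-2X/def2-TZVP plus 0.9 kcal/mol stands for the one at ωB97M-V/def2-TZVP, give or take 0.5 kcal/mol (how far that span reaches from its median); such a margin covers the move from one level to the other and says nothing of the error left at the second. This step by the rule: 7.4 kcal/mol plus 0.9 kcal/mol comes to 8.3 kcal/mol; the value computed at ωB97M-V/def2-TZVP is 8.5 kcal/mol, 0.2 kcal/mol away, inside the margin.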